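`C1CC1[C:1](=[CH2:7])[CH2:2][O:3][C:8]#[N:9]`

We start at the board with what the drawing hands us. C1 carries a three-membered carbon ring and a double bond to the methylene end C7. C1 also holds C2, a methylene group bonded to O3, and O3 bears the cyano group of C8 and N9. The reaction as drawn is `C1CC1[C:1](=[CH2:7])[CH2:2][O:3][C:8]#[N:9]>>C1CC1[C:1]([CH2:7][N:9]=[C:8]=[O:3])=[CH2:2]`. As drawn, from left to right, this step is a [3,3]-sigmatropic rearrangement of an allylic cyanate or thiocyanate to an isocyanate or isothiocyanate.

Let us read off what must change. The new bond N9-C7 forms at the nitrogen end of the cyano group, and O3-C2 breaks. C2-C1 rises to a double bond, C1-C7 drops to a single bond, and C8-O3 rises to a double bond. N9-C8 is drawn triple on the left and double on the right. The three-membered ring stays on C1 on both sides of the arrow.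

The geometries come from B3LYP-D3(BJ)/def2-SVP in gas phase. The saddle point and the minima on both sides are optimised there, and each further level we write up is a single point on those geometries. At the saddle point the reacting atoms, C7, C1, C2, O3, C8 and N9, form a ring of six atoms.

Two questions go up on the board. How high is the barrier, and how far does that number differ from one level to another? We also want the reaction energy wherever we have it.

We fix our convention now: unless something else is named, an energy here is an electronic energy at B3LYP-D3(BJ)/def2-SVP in the gas phase, and a barrier is counted from the reactant at its lowest located minimum. For the climb from the left side, the calculation gives a 16.3 kcal/mol barrier at B3LYP-D3(BJ)/def2-SVP in the gas phase, in electronic energy, above the reactant at its lowest located minimum. For the whole step we write down a -30.4 kcal/mol reaction energy at B3LYP-D3(BJ)/def2-SVP in the gas phase, in electronic energy, between the reactant and the product, each at its lowest located minimum.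

Now we take another basis set, with B3LYP-D3(BJ)/6-31G(d) on the next line of the board. The climb comes out as a 14.9 kcal/mol barrier at B3LYP-D3(BJ)/6-31G(d)//B3LYP-D3(BJ)/def2-SVP in the gas phase, in electronic energy, above the reactant at its lowest located minimum. Beside it we note a -27.6 kcal/mol reaction energy at B3LYP-D3(BJ)/6-31G(d)//B3LYP-D3(BJ)/def2-SVP in the gas phase, in electronic energy, between the reactant and the product, each at its lowest located minimum. With B3LYP-D3(BJ)/def2-SVP as the reference, B3LYP-D3(BJ)/6-31G(d)//B3LYP-D3(BJ)/def2-SVP gives a barrier, counted from the reactant at its lowest located minimum, that is 1.4 kcal/mol lower, in electronic energy in the gas phase.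

Staying with this basis set, we write up B3LYP/6-31G(d). Its line opens with a 16.7 kcal/mol barrier at B3LYP/6-31G(d)//B3LYP-D3(BJ)/def2-SVP in the gas phase, in electronic energy, above the reactant at its lowest located minimum. Next to that stands a -27.4 kcal/mol reaction energy at B3LYP/6-31G(d)//B3LYP-D3(BJ)/def2-SVP in the gas phase, in electronic energy, between the reactant and the product, each at its lowest located minimum. With B3LYP-D3(BJ)/def2-SVP as the reference, B3LYP/6-31G(d)//B3LYP-D3(BJ)/def2-SVP moves the barrier, counted from the reactant at its lowest located minimum, by no more than 0.4 kcal/mol, which counts as about the same, in electronic energy in the gas phase.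

Another functional comes next, M06-2X/6-31G(d). Its line opens with a 24.2 kcal/mol barrier at M06-2X/6-31G(d)//B3LYP-D3(BJ)/def2-SVP in the gas phase, in electronic energy, above the reactant at its lowest located minimum. Next to that we put a -24.7 kcal/mol reaction energy at M06-2X/6-31G(d)//B3LYP-D3(BJ)/def2-SVP in the gas phase, in electronic energy, between the reactant and the product, each at its lowest located minimum. With B3LYP-D3(BJ)/def2-SVP as the reference, M06-2X/6-31G(d)//B3LYP-D3(BJ)/def2-SVP gives a barrier, counted from the reactant at its lowest located minimum, that is 7.9 kcal/mol higher, in electronic energy in the gas phase.

The final line on the board belongs to ωB97X-D/def2-SVP. We enter a 22.8 kcal/mol barrier at ωB97X-D/def2-SVP//B3LYP-D3(BJ)/def2-SVP in the gas phase, in electronic energy, above the reactant at its lowest located minimum. Beside it goes a -31.1 kcal/mol reaction energy at ωB97X-D/def2-SVP//B3LYP-D3(BJ)/def2-SVP in the gas phase, in electronic energy, between the reactant and the product, each at its lowest located minimum. With B3LYP-D3(BJ)/def2-SVP as the reference, ωB97X-D/def2-SVP//B3LYP-D3(BJ)/def2-SVP gives a barrier, counted from the reactant at its lowest located minimum, that is 6.5 kcal/mol higher, in electronic energy in the gas phase.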